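Let us start with what is drawn on the board. The first molecule, `CC(=O)[N-:2][N+:5](C)=[CH2:8]`, carries an acetyl group on the anionic nitrogen N2, a methyl group on the cationic nitrogen N5, and C8 is a bare methylene end joined to N5 by a double bond. The second molecule, `OC[C:4]#[CH:1]`, is an alkyne: C1 bears only a hydrogen, and C4 bears the hydroxymethyl group.

The three atoms N2, N5 and C8 meet the two alkyne carbons. C8-C1 forms and N2-C4 forms, so a ring closes. In the product `CC(=O)[N:2]1[N:5](C)[CH2:8][CH:1]=[C:4]1CO` that ring has five members, with the hydroxymethyl group on the carbon next to the acylated nitrogen. C8-N5 drops to a single bond. The triple bond of the alkyne is left as the double bond of the ring, and both formal charges are gone.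

We located the saddle point and the minima on both sides at B3LYP-D3(BJ)/def2-SVP, and each further level is a single point on those structures. How high is the barrier at the geometry's own level? What does each of the other levels give for it? And what do they give for the reaction energy?

Before any energy goes on the board we fix our convention: the level is B3LYP-D3(BJ)/def2-SVP in the gas phase and the energies are given in electronic energy, unless something else is named; a barrier is counted from the separated molecules. At the geometry's own level we have a 3.0 kcal/mol barrier in electronic energy above the separated molecules at B3LYP-D3(BJ)/def2-SVP in the gas phase. Going through the other levels by name, we write next a 9.0 kcal/mol barrier in electronic energy above the separated molecules at M06-2X/6-311+G(d,p)//B3LYP-D3(BJ)/def2-SVP in the gas phase. Below it stands a 6.3 kcal/mol barrier in electronic energy above the separated molecules at PBE0-D3(BJ)/def2-TZVP//B3LYP-D3(BJ)/def2-SVP in the gas phase. The last line of this column is a 9.2 kcal/mol barrier in electronic energy above the separated molecules at ωB97M-V/def2-TZVP//B3LYP-D3(BJ)/def2-SVP in the gas phase.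

Now the reaction energies, in the same order. The calculation finds a reaction energy of -72.2 kcal/mol in electronic energy between the separate, relaxed molecules of the two sides at B3LYP-D3(BJ)/def2-SVP in the gas phase. Then we have a reaction energy of -67.4 kcal/mol in electronic energy between the separate, relaxed molecules of the two sides at M06-2X/6-311+G(d,p)//B3LYP-D3(BJ)/def2-SVP in the gas phase. After that comes a reaction energy of -72.7 kcal/mol in electronic energy between the separate, relaxed molecules of the two sides at PBE0-D3(BJ)/def2-TZVP//B3LYP-D3(BJ)/def2-SVP in the gas phase. The fourth entry is a reaction energy of -68.9 kcal/mol in electronic energy between the separate, relaxed molecules of the two sides at ωB97M-V/def2-TZVP//B3LYP-D3(BJ)/def2-SVP in the gas phase.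

That leaves the shifts of the barrier. Set against B3LYP-D3(BJ)/def2-SVP, M06-2X/6-311+G(d,p)//B3LYP-D3(BJ)/def2-SVP raises the barrier, counted from the separated molecules, by 6.0 kcal/mol, both in electronic energy in the gas phase. Set against B3LYP-D3(BJ)/def2-SVP, PBE0-D3(BJ)/def2-TZVP//B3LYP-D3(BJ)/def2-SVP raises the barrier, counted from the separated molecules, by 3.3 kcal/mol, both in electronic energy in the gas phase. Set against B3LYP-D3(BJ)/def2-SVP, ωB97M-V/def2-TZVP//B3LYP-D3(BJ)/def2-SVP raises the barrier, counted from the separated molecules, by 6.2 kcal/mol, both in electronic energy in the gas phase.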